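Structures first. I write the step down as drawn: `C[N@@+:8](c1cccnc1)([CH2:9][C:2]#[CH:5])[O-:7]>>C[N:8](c1cccnc1)[O:7][CH:5]=[C:2]=[CH2:9]`

N8 carries the formal positive charge and holds four groups: a methyl group, a pyridine ring, O7 with its formal negative charge, and the methylene carbon C9. C9 is joined to C2, and C2 is triple-bonded to C5, the terminal carbon with one hydrogen. On the right, O7 is bonded to C5 and both formal charges are gone. I read off two changes. C5-O7 forms. C9-N8 breaks. C2-C9 rises to a double bond. C5-C2 goes from triple to double as drawn, and the chain C5, C2, C9 ends as an allene.

As drawn, from left to right, this step is a [2,3] shift of propargylamine N-oxides to O-allenyl hydroxylamines.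

The structures are in hand, and now I need energies. The saddle point and the minima on both sides were optimised at B3LYP-D3(BJ)/def2-SVP in the gas phase. Every other level here is a single point on those structures. What does going to each of those levels do to the barrier? How high is the barrier at each one? And what reaction energy belongs to each?

Unless something else is named, barriers are counted from the reactant at its lowest located minimum and given in electronic energy, in the gas phase, at B3LYP-D3(BJ)/def2-SVP.

Shifts come first. I hold one functional through three basis sets, and I commit to that order. I start the series here: in electronic energy in the gas phase, the change from B3LYP-D3(BJ)/def2-SVP to M06-2X/6-31G(d)//B3LYP-D3(BJ)/def2-SVP raises the barrier, counted from the reactant at its lowest located minimum, by 10.3 kcal/mol. On to the next one: in electronic energy in the gas phase, the change from B3LYP-D3(BJ)/def2-SVP to M06-2X/6-311+G(d,p)//B3LYP-D3(BJ)/def2-SVP raises the barrier, counted from the reactant at its lowest located minimum, by 11.1 kcal/mol. The third one completes the series, and in electronic energy in the gas phase, the change from B3LYP-D3(BJ)/def2-SVP to M06-2X/def2-TZVP//B3LYP-D3(BJ)/def2-SVP raises the barrier, counted from the reactant at its lowest located minimum, by 11.3 kcal/mol. I turn to the remaining level, and in electronic energy in the gas phase, the change from B3LYP-D3(BJ)/def2-SVP to PBE0-D3(BJ)/def2-TZVP//B3LYP-D3(BJ)/def2-SVP raises the barrier, counted from the reactant at its lowest located minimum, by 4.6 kcal/mol.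

Now the barriers themselves, in the same order. I begin at the geometry's own level. The calculation gives a 12.7 kcal/mol barrier above the reactant at its lowest located minimum, in electronic energy at B3LYP-D3(BJ)/def2-SVP in the gas phase. I write beside it a 23.0 kcal/mol barrier above the reactant at its lowest located minimum, in electronic energy at M06-2X/6-31G(d)//B3LYP-D3(BJ)/def2-SVP in the gas phase. Next on my list stands a 23.8 kcal/mol barrier above the reactant at its lowest located minimum, in electronic energy at M06-2X/6-311+G(d,p)//B3LYP-D3(BJ)/def2-SVP in the gas phase. The series closes with a 24.0 kcal/mol barrier above the reactant at its lowest located minimum, in electronic energy at M06-2X/def2-TZVP//B3LYP-D3(BJ)/def2-SVP in the gas phase. For the remaining level I note a 17.3 kcal/mol barrier above the reactant at its lowest located minimum, in electronic energy at PBE0-D3(BJ)/def2-TZVP//B3LYP-D3(BJ)/def2-SVP in the gas phase.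

One question is still open. The other end of the step is `C=C=CON(C)c1cccnc1`, and I count it against `C#CC[N@+](C)([O-])c1cccnc1`. I keep the same order of levels. I start with a reaction energy that comes to -26.0 kcal/mol between the reactant and the product, each at its lowest located minimum, in electronic energy at B3LYP-D3(BJ)/def2-SVP in the gas phase. The next entry is a reaction energy that comes to -20.9 kcal/mol between the reactant and the product, each at its lowest located minimum, in electronic energy at M06-2X/6-31G(d)//B3LYP-D3(BJ)/def2-SVP in the gas phase. After it I put a reaction energy that comes to -16.6 kcal/mol between the reactant and the product, each at its lowest located minimum, in electronic energy at M06-2X/6-311+G(d,p)//B3LYP-D3(BJ)/def2-SVP in the gas phase. Then I have a reaction energy that comes to -17.7 kcal/mol between the reactant and the product, each at its lowest located minimum, in electronic energy at M06-2X/def2-TZVP//B3LYP-D3(BJ)/def2-SVP in the gas phase. My list ends with a reaction energy that comes to -21.2 kcal/mol between the reactant and the product, each at its lowest located minimum, in electronic energy at PBE0-D3(BJ)/def2-TZVP//B3LYP-D3(BJ)/def2-SVP in the gas phase.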